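Which bonds do I have to make and break in `C=CC[N+:9](=[CH2:7])[O-:1].CN(C)[CH:4]=[CH2:8]>>C=CC[N:9]1[CH2:7][CH2:8][C@@H:4](N(C)C)[O:1]1`? I make C7-C8 and O1-C4. Two bonds form. C7-N9 drops to a single bond. C8-C4 drops to a single bond. I read the atoms off the drawing. C7 is the methylene end of the left partner, and N9 carries the formal plus charge, O1 the formal minus. C4 bears the dimethylamino group, and C8 is the bare methylene end of the alkene. The chain on N9 keeps its own carbon-carbon double bond. The new ring runs N9, C7, C8, C4, O1, so it has five members. The formal charges on N9 and O1 are gone in the product.

As drawn, from left to right, this step is a 1,3-dipolar cycloaddition of a nitrone to an alkene.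

At the transition state the reacting atoms form a ring of five atoms, and the arrangement is endo. That gives me one saddle point to think about. How high is it? Which number do I mean when I say the barrier? How far does that number move with the kind of energy? How far does it move with the level of theory?

I fix my convention now. Unless the sentence names something else, read every energy as electronic energy at ωB97M-V/def2-TZVP on geometries from B3LYP-D3(BJ)/def2-SVP in the gas phase and every barrier as measured from the separated molecules. On that footing the saddle point stands at a barrier of 11.4 kcal/mol above the separated molecules, in electronic energy at ωB97M-V/def2-TZVP//B3LYP-D3(BJ)/def2-SVP in the gas phase.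

Now I walk through the kinds of energy, one at a time. Zero-point energy is the vibrational energy a molecule keeps even at absolute zero. Once I include it, I write down a barrier of 13.0 kcal/mol above the separated molecules, in electronic energy with zero-point energy at ωB97M-V/def2-TZVP//B3LYP-D3(BJ)/def2-SVP in the gas phase. Going from electronic energy to electronic energy with zero-point energy at B3LYP-D3(BJ)/def2-SVP in the gas phase raises the barrier, counted from the separated molecules, by 1.6 kcal/mol.

Enthalpy is my next stop, and there I note a barrier of 12.4 kcal/mol above the separated molecules, in enthalpy at ωB97M-V/def2-TZVP//B3LYP-D3(BJ)/def2-SVP in the gas phase. Going from electronic energy to enthalpy at B3LYP-D3(BJ)/def2-SVP in the gas phase moves the barrier, counted from the separated molecules, by 1.0 kcal/mol: the two values count as about the same.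

Free energy comes next, and I take the harmonic treatment to begin with, which brings a barrier of 25.9 kcal/mol above the separated molecules, in free energy (harmonic, 1 atm) at ωB97M-V/def2-TZVP//B3LYP-D3(BJ)/def2-SVP in the gas phase. Going from electronic energy to free energy (harmonic, 1 atm) at B3LYP-D3(BJ)/def2-SVP in the gas phase raises the barrier, counted from the separated molecules, by 14.5 kcal/mol. I treat the low modes after Grimme and arrive at a barrier of 26.5 kcal/mol above the separated molecules, in free energy (low modes after Grimme, 1 atm) at ωB97M-V/def2-TZVP//B3LYP-D3(BJ)/def2-SVP in the gas phase. Going from electronic energy to free energy (low modes after Grimme, 1 atm) at B3LYP-D3(BJ)/def2-SVP in the gas phase raises the barrier, counted from the separated molecules, by 15.1 kcal/mol.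

The standard state is the last switch on this list. With the harmonic treatment I now have a barrier of 24.0 kcal/mol above the separated molecules, in free energy (harmonic, 1 M) at ωB97M-V/def2-TZVP//B3LYP-D3(BJ)/def2-SVP in the gas phase. Going from electronic energy to free energy (harmonic, 1 M) at B3LYP-D3(BJ)/def2-SVP in the gas phase raises the barrier, counted from the separated molecules, by 12.6 kcal/mol. With the low modes after Grimme I settle on a barrier of 24.6 kcal/mol above the separated molecules, in free energy (low modes after Grimme, 1 M) at ωB97M-V/def2-TZVP//B3LYP-D3(BJ)/def2-SVP in the gas phase. Going from electronic energy to free energy (low modes after Grimme, 1 M) at B3LYP-D3(BJ)/def2-SVP in the gas phase raises the barrier, counted from the separated molecules, by 13.2 kcal/mol.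

I go back to bare electronic energy and turn to the level of theory. Keeping the structures of the saddle point and of the minima on both sides as B3LYP-D3(BJ)/def2-SVP gave them, the barrier in electronic energy above the separated molecules in the gas phase is 4.5 kcal/mol at B3LYP-D3(BJ)/def2-SVP, 10.3 kcal/mol at M06-2X/6-311+G(d,p), 9.8 kcal/mol at ωB97X-D/6-311+G(d,p), 7.4 kcal/mol at ωB97X-D/def2-SVP and 11.4 kcal/mol at ωB97M-V/def2-TZVP.

I take the shifts one by one. Going from B3LYP-D3(BJ)/def2-SVP to M06-2X/6-311+G(d,p)//B3LYP-D3(BJ)/def2-SVP, in electronic energy in the gas phase, raises the barrier, counted from the separated molecules, by 5.8 kcal/mol. Next, going from B3LYP-D3(BJ)/def2-SVP to ωB97X-D/6-311+G(d,p)//B3LYP-D3(BJ)/def2-SVP, in electronic energy in the gas phase, raises the barrier, counted from the separated molecules, by 5.3 kcal/mol. Then, going from B3LYP-D3(BJ)/def2-SVP to ωB97X-D/def2-SVP//B3LYP-D3(BJ)/def2-SVP, in electronic energy in the gas phase, raises the barrier, counted from the separated molecules, by 2.9 kcal/mol.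

Where does the step lead? It leads to the closed ring. The step carries a -21.3 kcal/mol reaction energy between the minima at the two ends of the path, in electronic energy at B3LYP-D3(BJ)/def2-SVP in the gas phase. It also carries a -27.9 kcal/mol reaction energy between the minima at the two ends of the path, in electronic energy at ωB97M-V/def2-TZVP//B3LYP-D3(BJ)/def2-SVP in the gas phase.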